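`CC(Cl)=[C:9]=[O:1].CC[C:4](C)=[C:5]=O`

Which bonds form and which are lost when the two ketenes of this step combine, as drawn? Next to C9 in `CC(Cl)=[C:9]=[O:1]` stands a carbon bearing a chlorine and a methyl group, while C4 in `CC[C:4](C)=[C:5]=O` itself bears an ethyl and a methyl group, and the product is drawn as `CC[C@@:4]1(C)/[C:9](=C(/C)Cl)[O:1][C:5]1=O`.

As drawn, from left to right, this step is a [2+2] cycloaddition of two ketenes to a 4-alkylidene beta-lactone (the diketene type).

In the chlorine-bearing ketene, C9 is the middle carbon, double-bonded to O1 on one side and to the carbon with the chlorine on the other. In the other ketene, C5 is the middle carbon, double-bonded to C4 and to an unlabelled oxygen. Two bonds form: C4-C9 joins the ethyl-bearing end of one ketene to the middle carbon of its partner, and C5-O1 joins the remaining middle carbon to the oxygen of the chlorine-bearing ketene. C4-C5 drops to a single bond, and C9-O1 drops to a single bond. The ring of the product is four-membered, with C4, C9, O1 and C5 as its members. C5 is its carbonyl carbon, and C9 carries the double bond to the carbon with the chlorine and the methyl group outside the ring. C4 holds four different groups and is drawn with one configuration.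

The geometries come from B3LYP-D3(BJ)/def2-SVP and stay the same at both levels; the comparison is of electronic energies in the gas phase; reaction energies are differences between the separate, relaxed molecules of the two sides. The reaction energy of this step is -42.2 kcal/mol at B3LYP-D3(BJ)/def2-SVP, -34.9 kcal/mol at B3LYP-D3(BJ)/def2-TZVP: the reaction energy shifts by +7.3 kcal/mol. Among the 134 steps counted for this class, the shift has its median at +6.4 kcal/mol; +5.9 kcal/mol to +7.2 kcal/mol holds eight of ten; not among those counted, this step lies over that span. For a further step in this class, the class's rule gives its reaction energy at B3LYP-D3(BJ)/def2-TZVP as the one at B3LYP-D3(BJ)/def2-SVP plus 6.4 kcal/mol, with a margin of 0.8 kcal/mol, as far as that span reaches from the median; that margin is on the change of level alone. Applied to this step, the rule turns -42.2 kcal/mol into -35.8 kcal/mol (plus 6.4 kcal/mol); at B3LYP-D3(BJ)/def2-TZVP the calculation gives -34.9 kcal/mol, a gap of 0.9 kcal/mol, outside the margin. With the geometries unchanged, a better level, ωB97M-V/def2-TZVP, gives this step a reaction energy of -42.9 kcal/mol.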